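Given `C[C:4]#[CH:5].CC(C)[S:6][OH:9]>>CC(C)[S@:6](/[CH:5]=[CH:4]/C)=[O:9]`, how far has each bond come at the saddle point, and what does the climb cost?

The step drawn here, read from left to right, is a syn addition of a sulfenic acid to an alkyne over five centres, giving the vinyl sulfoxide.

Partner A is `[CH:5]#[C:4]C`, which bears C4 and C5, and partner B is `CC(C)[S:6][OH:9]`, which bears S6, H9 and O9.

Reading the drawing for myself: in partner A, C4 carries the methyl group and C5 carries a hydrogen, with a triple bond between them on the left and a double bond on the right. In partner B, S6 holds the isopropyl group and O9, and H9 sits on O9. On the product side, the former H9 is bonded to C4, S6 is bonded to C5, and S6-O9 has gone from a single to a double bond. So two bonds form, C4-H9 and C5-S6, and one breaks, O9-H9. The hydrogen ends up on the carbon bearing the methyl group, and sulfur ends up on the carbon that bore the hydrogen.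

Open questions for later me. Does H9 leave O9 and arrive at C4 as one motion? What is the sulfur doing meanwhile? Which partner gives electrons? What does it cost to bend each partner into shape?

Bond orders are Wiberg bond orders in the IAO basis and charges are IAO charges, at B3LYP-D3(BJ)/def2-SVP.

Geometry comes next. The optimised saddle point has C4-H9 at 1.47 Å and C5-S6 at 2.34 Å and O9-H9 at 1.15 Å at the transition state, with a single imaginary frequency of 827i cm-1. For scale, the path ends show C4-H9 measuring 1.10 Å at the product end of the path and C5-S6 measuring 1.81 Å, against O9-H9 measuring 0.98 Å at the reactant end of the path.

Now the motion of the hydrogen. Along the path O9-H9 and C4-H9 change together, and O9-H9 and C4-H9 are about equally far along at the transition state. In the imaginary mode, C4-H9 makes up 56% of the stretching of the three forming and breaking bonds in the imaginary mode, and O9-H9 makes up 43% of the stretching of the three forming and breaking bonds in the imaginary mode. For the sulfur, C5-S6 makes up 1% of the stretching of the three forming and breaking bonds in the imaginary mode.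

How far has each bond come? C4-H9 has covered 36% of the way to its product bond order at the transition state, and O9-H9 has covered 37% of the way to its product bond order. For the sulfur bond, C5-S6 has covered 46% of the way to its product bond order. Where does that place the saddle point on the path? On average the three forming and breaking bonds stand at 40% of their change in bond order, and this is an early transition state. The path has a single stage.

Which partner gives electrons? Partner B has given up 0.17 e of charge at the transition state, and partner A has taken up 0.17 e of charge at the transition state. Atom by atom, S6 carries 0.29 e on S6 at the reactant end of the path and 0.60 e on S6 at the transition state. C4 carries -0.02 e on C4 at the reactant end of the path and -0.16 e on C4 at the transition state.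

Now the energies. Energies are given in free energy (harmonic, 1 atm) at ωB97M-V/def2-TZVP//B3LYP-D3(BJ)/def2-SVP in the gas phase and a barrier is counted from the separated molecules, unless something else is named.

On the cost of bending, the electronic distortion energy of partner A at B3LYP-D3(BJ)/def2-SVP in the gas phase, 19.3 kcal/mol, and that of partner B, 18.6 kcal/mol, are about the same. The two bent partners then meet with an electronic interaction energy of -26.6 kcal/mol between the two distorted partners at the transition state at B3LYP-D3(BJ)/def2-SVP in the gas phase. The balance sheet for the saddle point: the 19.3 kcal/mol of electronic energy to distort partner A, the 18.6 kcal/mol of electronic energy to distort partner B and the electronic interaction energy of -26.6 kcal/mol between them add up to the barrier of 11.3 kcal/mol in electronic energy above the separated molecules at B3LYP-D3(BJ)/def2-SVP in the gas phase.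

Back to the opening question on the climb: the calculation gives the step a 26.5 kcal/mol barrier in free energy (harmonic, 1 atm) above the separated molecules at ωB97M-V/def2-TZVP//B3LYP-D3(BJ)/def2-SVP in the gas phase. And where does the step end? The computed path closes with a reaction energy of -16.1 kcal/mol in free energy (harmonic, 1 atm) between the separate, relaxed molecules of the two sides at ωB97M-V/def2-TZVP//B3LYP-D3(BJ)/def2-SVP in the gas phase.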